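Study notes, reactant end of the path, every bond still as drawn. Two partners stand on the left. One is `[CH2:4]=[O+:5][O-:9]`: C4 carries a double bond to O5, O5 bears the formal plus charge and is bonded to O9, and O9 bears the formal minus charge. The other is `FC(F)(F)CCCC[OH:6]`: O6 holds H6 at one end of a chain of four methylene groups, and the trifluoromethyl group sits at the other end of that chain. The whole step as drawn: `[CH2:4]=[O+:5][O-:9].FC(F)(F)CCCC[OH:6]>>FC(F)(F)CCCC[O:6][CH2:4][O:5][OH:9]`. As drawn, from left to right, this step is an addition of the O-H bond of a single water or alcohol molecule across a carbonyl oxide, computed in the gas phase.

Reading the right-hand side against the left, atom by atom: O6 is now bonded to C4, the former H6 now sits on O9, and O5 links C4 to O9. The new bonds are C4-O6 and O9-H6, O6-H6 breaks, and C4-O5 drops to a single bond. Two bonds form and one breaks. C4 keeps its two hydrogens and ends with single bonds to O5 and O6. H6 passes from an oxygen of one partner to an oxygen of the other. Both formal charges are gone from the drawing, and the methylene chain and the trifluoromethyl group stand unchanged on both sides of the arrow.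

Conventions for everything below. The setting, unless another is named: electronic energy, B3LYP-D3(BJ)/def2-SVP, the gas phase, with a barrier measured from the complex of the two partners. By bond order is meant the Wiberg bond order in the IAO basis, by charge the IAO charge.

The atoms to watch are C4 and O6, and H6 with the two oxygens O6 and O9. The point at 2% of the stretch of the path in which the bonds change has an electronic energy at B3LYP-D3(BJ)/def2-SVP in the gas phase of 2.2 kcal/mol above the complex of the two partners, with 2.33 Å for C4-O6 (bond order 0.14), 1.72 Å for O9-H6 (0.13), 1.00 Å for O6-H6 (0.74).

Where does the transition state lie? The transition state lies at 28% of the stretch of the path in which the bonds change. How high does it stand over the two partners? The climb comes out as a barrier of 3.7 kcal/mol in electronic energy above the complex of the two partners at B3LYP-D3(BJ)/def2-SVP in the gas phase. Beside it stands a barrier of 3.0 kcal/mol in electronic energy above the complex of the two partners at ωB97M-V/def2-TZVP//B3LYP-D3(BJ)/def2-SVP in the gas phase.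

How far have C4-O6, O9-H6 and O6-H6 moved by then, as a group? At the transition state the three forming and breaking bonds stand, on average, at 20% of their change in bond order; under 40% counts as early and over 60% as late, so it is early; the per cent of the stretch measures something else, the place on the way. Back to the same atoms, C4, O6, O9 and H6, at the saddle point. The point at 28% of the stretch of the path in which the bonds change has an electronic energy at B3LYP-D3(BJ)/def2-SVP in the gas phase of 3.7 kcal/mol above the complex of the two partners, with 2.05 Å for C4-O6 (bond order 0.32), 1.53 Å for O9-H6 (0.23), 1.05 Å for O6-H6 (0.65).

Past that point, the point at 28% of that stretch is not the path's end: its energy stands 43.9 kcal/mol above the minimum at the product end of the path. Across the whole path the calculation has a reaction energy of -40.2 kcal/mol in electronic energy between the minima at the two ends of the path at B3LYP-D3(BJ)/def2-SVP in the gas phase.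

Do O9-H6 and O6-H6 change together or one after the other? Along the path O9-H6 and O6-H6 change together. Where along the stretch does each of the three bonds reach the middle of its change? C4-O6 is half changed at 42% of the stretch of the path in which the bonds change; O9-H6 is half changed at 44% of that stretch; O6-H6 is half changed at 44% of that stretch. The path runs in one stage.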